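What does "the barrier" mean for the step `c1nc2c(nc(c[n:1]2)-c2c[nH]nc2)n1Cc1ccc2c(c1)cccn2.C(=C)[CH2:3][Br:2]>>C(c1ccc2ncccc2c1)n1cnc2c1nc(-c1cn[nH]c1)c[n+:1]2[CH2:3]C=C.[Br-:2]`, and which numbers belong to it? The bond N1-C3 forms and the bond C3-Br2 breaks. In kind, the step is a halide displacement at carbon by a pyridine-type ring nitrogen. In the substrate N1 is a ring nitrogen with no substituent, and in the allyl bromide C3 is the methylene carbon bonded to Br2. In the product N1 carries the allyl group and a positive formal charge, and Br2 stands alone as bromide.

How high does the one saddle point of this step stand? In which kind of energy is that height quoted, and from which zero is it counted?

For this answer, counting starts at the isolated molecules, in gas-phase electronic energy, unless said otherwise. The neural network potential OrbMol v2 produced the geometries and energies. In the calculation the saddle point of this step stands at a barrier of 28.1 kcal/mol above the separated molecules, in electronic energy. The path began from a single initial conformer.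

What becomes of this number in free energy? Low modes after Grimme means that each vibration's entropy lies between that of a harmonic oscillator and that of a free rotor, moving toward the rotor as the vibration softens, while zero-point energy and enthalpy stay harmonic. On the scale of free energy (298 K and 1 atm, low modes after Grimme), the barrier from the isolated molecules is 14.1 kcal/mol higher than in electronic energy. The height of the same saddle point then comes out as a barrier of 42.2 kcal/mol above the isolated molecules, in free energy.

From where is the barrier counted? The two molecules can stand apart, and they can also form a pair, which is a minimum of its own and gives a second zero. With that zero the same saddle point stands at a barrier of 34.7 kcal/mol above the partners' complex, in electronic energy. Counting from the partners' complex instead of the separated molecules adds 6.6 kcal/mol to the electronic barrier. Beside it the calculation places a barrier of 35.9 kcal/mol above the two partners' complex, in free energy. The potential stands in for ωB97M-V with def2-TZVPD.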